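Look at the two molecules before anything else. In `C/[CH:6]=[CH:7]\N` the double bond C7-C6 carries a methyl group on C6 and an amino group on C7. In `C#[C:9][C:8](C)=O` the carbonyl carbon C8 holds a methyl group, its oxygen, and the alkyne carbon C9, which is triply bonded to a terminal carbon bearing one hydrogen.

What does the product ask of these atoms? Read `C#[C:9][CH:6](C)[CH:7](N)[C:8](C)=O`. The acetyl carbon C8 now sits on C7, next to the amino group, and the ethynyl carbon C9 now sits on C6, next to the methyl group. So C8-C7 forms, C9-C6 forms, C8-C9 breaks, and C7-C6 drops to a single bond. You see that the alkene has been slipped into the bond between carbonyl and alkyne. How do the reacting atoms arrange themselves at the saddle point? C6, C7, C8 and C9 form a ring of four atoms there.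

Where do the geometries come from? The saddle point and the minima on both sides of it were optimised at B3LYP-D3(BJ)/def2-SVP in the gas phase; every other level here is a single point on those structures.

Now you need a convention. Throughout, energies are given in electronic energy at B3LYP-D3(BJ)/def2-SVP in the gas phase, unless something else is named, and a barrier is counted from the separated molecules. How high is the barrier at the geometry's own level, and what does each of the other levels give for it? For this step the barrier in electronic energy above the separated molecules in the gas phase, always with the saddle point and the minima on both sides as optimised at B3LYP-D3(BJ)/def2-SVP, comes to 53.0 kcal/mol at B3LYP-D3(BJ)/def2-SVP, 60.7 kcal/mol at B3LYP/def2-SVP, 56.5 kcal/mol at M06-2X/def2-TZVP and 56.3 kcal/mol at ωB97M-V/def2-TZVP.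

That leaves the question of how each of these levels stands against the geometry's own, and you take them in the same order. To begin, set against B3LYP-D3(BJ)/def2-SVP, B3LYP/def2-SVP//B3LYP-D3(BJ)/def2-SVP raises the barrier, counted from the separated molecules, by 7.7 kcal/mol, both in electronic energy in the gas phase. Next, set against B3LYP-D3(BJ)/def2-SVP, M06-2X/def2-TZVP//B3LYP-D3(BJ)/def2-SVP raises the barrier, counted from the separated molecules, by 3.5 kcal/mol, both in electronic energy in the gas phase. And then, set against B3LYP-D3(BJ)/def2-SVP, ωB97M-V/def2-TZVP//B3LYP-D3(BJ)/def2-SVP raises the barrier, counted from the separated molecules, by 3.3 kcal/mol, both in electronic energy in the gas phase.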